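`CC(=O)[C:2](C)=[N+:8]=[N-:3].N#C[C:5]#[C:4]C#N`

Ring first. At the transition state the reacting atoms form a ring of five atoms, C2, N8, N3, C4 and C5, in this step: `CC(=O)[C:2](C)=[N+:8]=[N-:3].N#C[C:5]#[C:4]C#N>>CC(=O)[C@:2]1(C)[N:8]=[N:3][C:4](C#N)=[C:5]1C#N`. At that transition state the acetyl carbonyl group is s-cis to the reacting C2-N8 double bond.

Now the partners, one at a time. In `CC(=O)[C:2](C)=[N+:8]=[N-:3]`, C2 is the diazo carbon: it carries a methyl group and an acetyl group and is double-bonded to N8, which is double-bonded in turn to N3. As drawn, N8 bears a formal plus charge and N3, the terminal nitrogen, a formal minus charge. The chain of three atoms therefore has two ends, C2 and N3, with N8 between them. In `N#C[C:5]#[C:4]C#N`, C5 and C4 are the two alkyne carbons, joined by a triple bond. Each carries one cyano group, so the two ends of that triple bond are alike as drawn.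

What has to happen is readable from the two drawings. Each end of the chain takes one alkyne carbon: C2-C5 forms and N3-C4 forms. C2-N8 drops to a single bond, and C5-C4 drops to a double bond. N8-N3 is drawn as a double bond on both sides.

The product is `CC(=O)[C@:2]1(C)[N:8]=[N:3][C:4](C#N)=[C:5]1C#N`, a five-membered ring. C2 now bears four different groups: the methyl group, the acetyl group, N8 and C5. N3 is single-bonded to C4, and C4 and C5 each keep their cyano group. Both formal charges are gone, and every atom of both partners stays in the product.

Energies are electronic, at B3LYP-D3(BJ)/def2-SVP; the barrier is counted from the complex of the two partners; each number in a solvent rests on single points at the gas-phase geometries and is set against the gas phase; 0.5 kcal/mol or less counts as about the same.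

The calculation gives this step a barrier of 16.0 kcal/mol in the gas phase.

For acetonitrile, the conductor-like model lowers the barrier by 2.5 kcal/mol; SMD lowers it by 3.1 kcal/mol.

For toluene, the conductor-like model lowers the barrier by 1.3 kcal/mol; SMD lowers it by 1.4 kcal/mol.

Acetonitrile leaves the barrier 1.2 kcal/mol below where toluene leaves it, both in the conductor-like model.

The charges are IAO charges.

The labelled atoms are the diazo carbon C2, its two nitrogens N8 and N3, and the alkyne carbons C4 and C5; at them C2-C5 and N3-C4 form, C2-N8 drops to a single bond, and C5-C4 drops to a double bond.

Signs aside, the labelled atoms bear 0.19 e less charge at the transition state than at the reactant end of the path.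

Of every 100 steps computed alike whose labelled atoms bear over 0.10 e less charge, signs aside, at the transition state, acetonitrile in the conductor-like model lowers the barrier in 31, leaves it about the same in 36 and raises it in 33: this step is one of the 31 with the lower barrier; in SMD acetonitrile lowers this step's barrier.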